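Look at `F[C:4](=[CH2:6])/[CH:8]=[CH:3]\[CH:1]=[CH:9]/[CH3:2]` and read off what sits where. The fluorine sits on C4. C4 carries the methylene end C6, and on its other side it is joined to C8. At the far end of the chain stands the methyl carbon C2, and it holds H2, the hydrogen that moves. Between C8 and C2 you count C3, C1 and C9. Three double bonds are drawn: C4-C6, C3-C8 and C9-C1.

So where can H2 go? You have two landing sites, and both lie beside the carbon that bears the fluorine. On one route, the one-seven hydrogen shift to EZ-alkenes, H2-C2 breaks and H2-C6 forms. The whole chain answers: C2-C9, C1-C3 and C8-C4 each rises to a double bond, while C9-C1, C3-C8 and C4-C6 each drops to a single bond. Written out, you get `F[C:4](=[CH2:6])/[CH:8]=[CH:3]\[CH:1]=[CH:9]/[CH3:2]>>F/[C:4]([CH3:6])=[CH:8]/[CH:3]=[CH:1]\[CH:9]=[CH2:2]`. In that product the fluorine stands on an alkene carbon that now carries a methyl group.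

On the other route, the one-five hydrogen shift to Z-alkene, H2-C2 breaks again, but H2-C8 forms. Here C2-C9 and C1-C3 each rises to a double bond, while C9-C1 and C3-C8 each drops to a single bond. Written out, you get `C=C(F)/[CH:8]=[CH:3]\[CH:1]=[CH:9]/[CH3:2]>>C=C(F)[CH2:8]/[CH:3]=[CH:1]\[CH:9]=[CH2:2]`. The double bond between C4 and the methylene end stays in place, and as drawn the new methylene group C8 stands between that alkene and the remaining diene.

What should you expect from the structures alone? The forecaster reasoned that the one-five shift would be intrinsically demanding. The forecaster thought that this shift would get no help from its product, which would lose conjugation. The forecaster pictured the chain coiling into the helical shape that the one-seven shift would need. The forecaster reasoned that the longer pi array should stabilise that transition state, and that a conjugated triene product should help as well. The forecaster expected that the one-seven path would have the lower barrier, and it guessed a size for the gap.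

Unless something else is named, an energy here is an electronic energy at ωB97M-V/def2-TZVP on geometries from B3LYP-D3(BJ)/def2-SVP in the gas phase, and a barrier is counted from the reactant at its lowest located minimum. The blind forecast that the one-seven hydrogen shift to EZ-alkenes path would have the lower barrier holds: the barrier in electronic energy above the reactant at its lowest located minimum at ωB97M-V/def2-TZVP//B3LYP-D3(BJ)/def2-SVP in the gas phase on the one-seven hydrogen shift to EZ-alkenes path, 27.0 kcal/mol, is lower than that on the one-five hydrogen shift to Z-alkene path, 40.5 kcal/mol. As for the size of the gap, the blind forecast of 10.0 kcal/mol for the gap by which the one-seven hydrogen shift to EZ-alkenes path would lie below the other, both barriers taken in electronic energy above the reactant at its lowest located minimum at ωB97M-V/def2-TZVP//B3LYP-D3(BJ)/def2-SVP in the gas phase, came out 3.5 kcal/mol too small.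

Now walk up to each saddle point. How far has the hydrogen transfer come there? The bond orders are of Wiberg's kind, in the IAO basis and the charges are IAO charges, at B3LYP-D3(BJ)/def2-SVP. The transition state is central in both paths. H2-C6 stands at 47% of its change in bond order at the transition state of the one-seven hydrogen shift to EZ-alkenes path, and H2-C2 and H2-C6 are about equally far along at the transition state of the one-seven hydrogen shift to EZ-alkenes path. Turn to the other route: H2-C8 stands at 47% of its change in bond order at the transition state of the one-five hydrogen shift to Z-alkene path, and at the transition state of the one-five hydrogen shift to Z-alkene path, H2-C2 and H2-C8 are about equally far along.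

Where does that leave the fork? The one-seven hydrogen shift to EZ-alkenes path is favoured over the one-five hydrogen shift to Z-alkene path, of the paths computed, and the barrier in electronic energy above the reactant at its lowest located minimum at ωB97M-V/def2-TZVP//B3LYP-D3(BJ)/def2-SVP in the gas phase of the one-seven hydrogen shift to EZ-alkenes path lies 13.5 kcal/mol below that of the one-five hydrogen shift to Z-alkene path.

What can you compare at the two saddle points? Begin with the hydrogen in flight and the carbon it leaves. The two paths are about the same in the share of its change in bond order that H2-C2 has made, the charge on H2 and the charge on C2, all at the transition state. Now look at the carbon that receives H2: the calculation has C6 with a charge of -0.38 e at the transition state of the one-seven hydrogen shift to EZ-alkenes path, beside C8 with a charge of -0.23 e at the transition state of the one-five hydrogen shift to Z-alkene path.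

And the two products? The reaction energy in electronic energy between the separate, relaxed molecules of the two sides at ωB97M-V/def2-TZVP//B3LYP-D3(BJ)/def2-SVP in the gas phase on the one-seven hydrogen shift to EZ-alkenes path, -2.7 kcal/mol, is lower than that on the one-five hydrogen shift to Z-alkene path, 2.4 kcal/mol.

One more pair of numbers remains for you to set beside the barriers you have seen, this time from the method that supplied the geometries: the barrier in electronic energy above the reactant at its lowest located minimum at B3LYP-D3(BJ)/def2-SVP in the gas phase on the one-five hydrogen shift to Z-alkene path, 40.0 kcal/mol, is higher than that on the one-seven hydrogen shift to EZ-alkenes path, 21.9 kcal/mol.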